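Let us put the step on the board and read it slowly: `CC[N:4]=[N+:3]=[N-:2].C/[CH:1]=[CH:5]/[N+](=O)[O-]>>CC[N:4]1[N:3]=[N:2][C@H:5]([N+](=O)[O-])[C@H:1]1C`. We begin with what sits on the reacting atoms. On the chain of three nitrogens, N4 carries the ethyl group, N3 stands in the middle with the formal positive charge, and N2, at the other end of the chain, carries the formal negative charge and no group at all. On the other molecule, C5 carries the nitro group and C1 carries a methyl group, and each of these two carbons keeps one hydrogen. Partner A is `CC[N:4]=[N+:3]=[N-:2]`, which bears N2, N3 and N4, and partner B is `C/[CH:1]=[CH:5]/[N+](=O)[O-]`, which bears C1 and C5. As drawn, from left to right, this step is a 1,3-dipolar cycloaddition of an azide to an alkene.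

Now we mark the bonds. The drawing pairs N4 with C1 and N2 with C5, so two bonds form, and a ring of five atoms closes: N4, N3, N2, C5 and C1. C1-C5 drops to a single bond. N4-N3 drops to a single bond as well. N3-N2 is drawn double on both sides.

That leaves us a list of open questions. How long are the new bonds at the saddle point, how far has each come, which partner gives electrons, what does the bending cost, and how high is the climb?

We take the lengths to begin with: N4-C1 at the transition state, 2.01 Å, is shorter than N2-C5, 2.25 Å. For the next question, charges are IAO charges and bond orders are Wiberg bond orders in the IAO basis, at B3LYP-D3(BJ)/def2-SVP. How far has each new bond come? N4-C1 has made 43% of its change in bond order at the transition state, and N2-C5 has made 30% of its change in bond order. What of the bonds already present in the two molecules? The optimised structure has a C1-C5 bond order of 1.45, an N4-N3 bond order of 1.41 and an N3-N2 bond order of 2.15. Where on the path are we, then? The transition state is early, and the path has a single stage.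

Which partner gives electrons? Partner A has given up 0.09 e of charge at the transition state, and partner B has taken up 0.09 e of charge at the transition state. We now need energies, and we fix the convention on the board: unless the sentence names something else, read every energy as electronic energy at ωB97M-V/def2-TZVP on geometries from B3LYP-D3(BJ)/def2-SVP in the gas phase and every barrier as measured from the separated molecules. Turning to the frontier orbitals, the gap from the HOMO of partner B to the LUMO of partner A at B3LYP-D3(BJ)/def2-SVP, 7.2 eV, is larger than the gap from the HOMO of partner A to the LUMO of partner B at B3LYP-D3(BJ)/def2-SVP, 4.6 eV.

What does it cost to bend each partner into its shape at the saddle point? The electronic distortion energy of partner B at B3LYP-D3(BJ)/def2-SVP in the gas phase, 9.7 kcal/mol, is smaller than that of partner A, 19.9 kcal/mol. On the other side of the ledger, the calculation finds an electronic interaction energy of -20.4 kcal/mol between the two distorted partners at the transition state at B3LYP-D3(BJ)/def2-SVP in the gas phase.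

How high is the climb? We arrive at a barrier that comes to 14.6 kcal/mol in electronic energy above the separated molecules at ωB97M-V/def2-TZVP//B3LYP-D3(BJ)/def2-SVP in the gas phase. And where does the step end? It ends in `CCN1N=N[C@H]([N+](=O)[O-])[C@H]1C`, with a reaction energy that comes to -29.3 kcal/mol in electronic energy between the separate, relaxed molecules of the two sides at ωB97M-V/def2-TZVP//B3LYP-D3(BJ)/def2-SVP in the gas phase.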